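`C[C:7](C)=[N+:5]=[N-:4].CCC/[CH:3]=[CH:6]/C`

Start with the groups, before anything happens. In the diazo compound, C7 carries two methyl groups, N5 stands between C7 and N4, and the terminal N4 carries no substituent. In the alkene, C3 carries a propyl chain and C6 carries a methyl group, and each of these two carbons also has one hydrogen. Here is the reaction as drawn: `C[C:7](C)=[N+:5]=[N-:4].CCC/[CH:3]=[CH:6]/C>>CCC[C@H:3]1[N:4]=[N:5][C:7](C)(C)[C@@H:6]1C`.

What has to change? Two bonds must form, C7-C6 and N4-C3. C6-C3 drops to a single bond, and so does C7-N5. The product as drawn is a five-membered ring running through C3, N4, N5, C7 and C6.

The step drawn here, read from left to right, is a 1,3-dipolar cycloaddition of a diazo compound to an alkene.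

The saddle point and the minima on both sides were optimised at B3LYP-D3(BJ)/def2-SVP, and at the saddle point the reacting atoms form a ring of five atoms. Every other level you meet today is a single point on those geometries. So two questions are open. How high is the barrier at each level, and how far does each number lie from the one at the level of the geometry?

Energies are given in electronic energy at B3LYP-D3(BJ)/def2-SVP in the gas phase and a barrier is counted from the separated molecules, unless something else is named. What do you get at the level of the geometry itself? The calculation gives an 11.8 kcal/mol barrier at B3LYP-D3(BJ)/def2-SVP in the gas phase, in electronic energy, above the separated molecules. For the whole step, you have a reaction energy of -35.7 kcal/mol at B3LYP-D3(BJ)/def2-SVP in the gas phase, in electronic energy, between the separate, relaxed molecules of the two sides.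

Now stay with the same functional and change the basis set. What is the barrier then? You now have a 14.2 kcal/mol barrier at B3LYP-D3(BJ)/def2-TZVP//B3LYP-D3(BJ)/def2-SVP in the gas phase, in electronic energy, above the separated molecules. The step as a whole comes with a reaction energy of -31.5 kcal/mol at B3LYP-D3(BJ)/def2-TZVP//B3LYP-D3(BJ)/def2-SVP in the gas phase, in electronic energy, between the separate, relaxed molecules of the two sides. And the shift? In electronic energy in the gas phase, the change from B3LYP-D3(BJ)/def2-SVP to B3LYP-D3(BJ)/def2-TZVP//B3LYP-D3(BJ)/def2-SVP raises the barrier, counted from the separated molecules, by 2.4 kcal/mol.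

Next, keep that basis set and swap the functional. Here you find a 16.7 kcal/mol barrier at M06-2X/def2-TZVP//B3LYP-D3(BJ)/def2-SVP in the gas phase, in electronic energy, above the separated molecules. The step carries a reaction energy of -39.0 kcal/mol at M06-2X/def2-TZVP//B3LYP-D3(BJ)/def2-SVP in the gas phase, in electronic energy, between the separate, relaxed molecules of the two sides. In electronic energy in the gas phase, the change from B3LYP-D3(BJ)/def2-SVP to M06-2X/def2-TZVP//B3LYP-D3(BJ)/def2-SVP raises the barrier, counted from the separated molecules, by 4.9 kcal/mol.

Swap the functional once again, with the basis set left alone. Now you read a 14.9 kcal/mol barrier at ωB97M-V/def2-TZVP//B3LYP-D3(BJ)/def2-SVP in the gas phase, in electronic energy, above the separated molecules. Beside it stands a reaction energy of -43.3 kcal/mol at ωB97M-V/def2-TZVP//B3LYP-D3(BJ)/def2-SVP in the gas phase, in electronic energy, between the separate, relaxed molecules of the two sides. In electronic energy in the gas phase, the change from B3LYP-D3(BJ)/def2-SVP to ωB97M-V/def2-TZVP//B3LYP-D3(BJ)/def2-SVP raises the barrier, counted from the separated molecules, by 3.1 kcal/mol.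

One level remains, and it returns to the basis set of the geometry with a different functional. What does it give? You get a 14.8 kcal/mol barrier at ωB97X-D/def2-SVP//B3LYP-D3(BJ)/def2-SVP in the gas phase, in electronic energy, above the separated molecules. For the step, there is a reaction energy of -43.7 kcal/mol at ωB97X-D/def2-SVP//B3LYP-D3(BJ)/def2-SVP in the gas phase, in electronic energy, between the separate, relaxed molecules of the two sides. In electronic energy in the gas phase, the change from B3LYP-D3(BJ)/def2-SVP to ωB97X-D/def2-SVP//B3LYP-D3(BJ)/def2-SVP raises the barrier, counted from the separated molecules, by 3.0 kcal/mol.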